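A: In `C/[C:5](=[CH:8]/[C:1](C1OCCO1)=[O:9])[O:4][CH:2]=O>>C[C:5](/[CH:8]=[C:1](/C1OCCO1)[O:9][CH:2]=O)=[O:4]`, the bond to make is O9-C2 and the bond to break is O4-C2. C2 is the formyl carbon, and it keeps its hydrogen and its own carbonyl oxygen on both sides of the arrow. So the formyl group passes from O4 to O9.

B: What happens to the chain between those two oxygens?

A: The chain runs O4, C5, C8, C1, O9. In the reactant, C5 and C8 share the double bond, O4 is single-bonded to C5, and O9 is the ketone oxygen on C1. In the product, C1 and C8 share the double bond, O9 is single-bonded to C1, and O4 is the ketone oxygen on C5.

B: So every link in that chain changes its drawn order?

A: Yes. C1-C8 rises to a double bond and C5-O4 rises to a double bond, while O9-C1 drops to a single bond and C8-C5 drops to a single bond.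

B: Does anything else in the molecule take part?

A: The methyl group stays on C5, and the five-membered ring with its two oxygen atoms stays on C1. Reactant and product contain the same atoms, so the step is an isomerisation from one enol formate to another.

B: Where do the two ends stand across the double bond as drawn?

A: In the reactant, O4 and C1 stand on the same side of the double bond between C5 and C8, with the methyl group opposite C1. In the product, C5 and O9 stand on the same side of the double bond between C1 and C8.

B: How high is the barrier to that transfer?

A: Energies are electronic, at B3LYP-D3(BJ)/def2-SVP; the barrier is counted from the minimum at the reactant end of the path; each number in a solvent rests on single points at the gas-phase geometries and is set against the gas phase; 0.5 kcal/mol or less counts as about the same. The calculation finds a barrier of 11.4 kcal/mol in the gas phase for the transfer of the formyl group from O4 to O9.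

B: In acetonitrile the conductor-like model raises the barrier by 0.1 kcal/mol and SMD lowers it by 0.5 kcal/mol: both count as about the same as in the gas phase.

A: In toluene the conductor-like model leaves the barrier unchanged to the tenth of a kcal/mol and SMD lowers it by 0.6 kcal/mol: the first counts as about the same as in the gas phase.

B: In the conductor-like model the barrier comes out about the same in acetonitrile and in toluene: 0.1 kcal/mol apart.

A: Charges are IAO charges.

B: The labelled atoms as drawn are the formyl carbon C2, the two oxygens O4 and O9, and the chain carbons C5, C8 and C1, and the bonds that change at them are O9-C2, which forms, O4-C2, which breaks, C1-C8 and C5-O4, which rise to double bonds, and O9-C1 and C8-C5, which drop to single bonds.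

A: Signs aside, the labelled atoms bear about as much charge at the transition state as at the reactant end of the path. Take 100 steps computed alike whose labelled atoms bear about as much charge, signs aside, at the transition state: acetonitrile in the conductor-like model lowers the barrier in 51 of them, leaves it about the same in 33 and raises it in 16; this step is among the 33 with about the same barrier; in SMD acetonitrile leaves this step's barrier about the same.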